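`CO[C:1](=[CH2:8])[O:4][CH2:2][C:7](C(=O)N(C)C)=[CH2:6]>>CO[C:1]([CH2:8][CH2:6][C:7](C(=O)N(C)C)=[CH2:2])=[O:4]`

`CO[C:1](=[CH2:8])[O:4][CH2:2][C:7](c1cccc(F)c1)=[CH2:6]>>CO[C:1]([CH2:8][CH2:6][C:7](c1cccc(F)c1)=[CH2:2])=[O:4]`

Read from left to right, both reactions drawn here are of one class: each is a Claisen-type [3,3]-sigmatropic rearrangement of an allyl vinyl or allyl aryl ether, sulfide or amine.

The two reactants differ at a single position: C7 carries a dimethylcarbamoyl group in the dimethylcarbamoyl member and a 3-fluorophenyl group in the 3-fluorophenyl member. The dimethylcarbamoyl group is joined to C7 through its carbonyl carbon, and its nitrogen bears two methyl groups. The 3-fluorophenyl group is joined to C7 through a ring carbon, and its fluorine stands meta to that carbon. The remaining skeleton is common to both members. C1 bears a methoxy group, O4 and a double bond to the methylene carbon C8. O4 is bonded to the methylene carbon C2, C2 is bonded to C7, and C7 holds a double bond to the methylene carbon C6.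

In both reactions the new bond C8-C6 forms and O4-C2 breaks. In the same step, C1-O4 and C2-C7 each rise to a double bond, while C8-C1 and C7-C6 each drop to a single bond. The atoms C1, O4, C2, C7, C6 and C8 make up the ring of reacting atoms, a chair at the transition state of each member. The varied group stands on C7, an atom of that ring that neither gains nor loses a neighbour. C7 lies next to C6, which gains a bond, and next to C2, which loses one. Each product is a methyl ester: C1 is now the ester carbon, double-bonded to O4 and bearing the methoxy group, and a chain through C8 and C6 links it to C7. In the product, C7 carries the varied group and a double bond to the terminal methylene carbon C2.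

Both members' barriers are counted from the reactant at its lowest located minimum; two barriers that lie 1.0 kcal/mol or less apart count as too close to call; the energies at both levels rest on the geometries optimised at B3LYP-D3(BJ)/def2-SVP; all barriers here are electronic energies in the gas phase.

At M06-2X/def2-TZVP the calculation gives 22.4 kcal/mol for the dimethylcarbamoyl member and 23.5 kcal/mol for the 3-fluorophenyl member; between the two lies a gap of 1.1 kcal/mol, the dimethylcarbamoyl member being the lower.

At ωB97M-V/def2-TZVP, the dimethylcarbamoyl member has a barrier of 21.8 kcal/mol and the 3-fluorophenyl member one of 22.7 kcal/mol: 0.9 kcal/mol apart, and so too close to call.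

From M06-2X/def2-TZVP to ωB97M-V/def2-TZVP the dimethylcarbamoyl member's barrier moves by -0.6 kcal/mol and the 3-fluorophenyl member's by -0.8 kcal/mol; the 3-fluorophenyl member's barrier less the dimethylcarbamoyl member's makes a gap of +1.1 kcal/mol before the change and of +0.9 kcal/mol after, a move of 0.2 kcal/mol.

With 1,459 pairs of 1,490 reactions of this class counted, barriers move by 1.2 kcal/mol in the median, gaps by 0.2 kcal/mol, each taken without its sign; in eight of ten pairs the gap moves by 0.4 kcal/mol at most; where the gap is called at M06-2X/def2-TZVP, in 820 pairs, the order holds at ωB97M-V/def2-TZVP in 753, turns in none and is too close to call in 67; this pair is one of those counted.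

For a further pair of this class, what the gap is at M06-2X/def2-TZVP serves as the estimate at ωB97M-V/def2-TZVP, and 0.4 kcal/mol is what eight of ten keep within; the barriers themselves move at least twice as far: 1.2 kcal/mol in the median against 0.2 kcal/mol; how true either level is lies outside these numbers.

With 0.2 kcal/mol, the move of this pair's gap lies within the 0.4 kcal/mol that eight of ten keep; and the order that is called at M06-2X/def2-TZVP cannot be called at ωB97M-V/def2-TZVP.

How often such an estimate holds was counted on some computed cases of the class; for further cases it may hold less often.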